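Let us put the two partners on the board as they stand at the reactant end, with every bond still as drawn. On the left we have the aryl azide `Clc1ccc([N:4]=[N+:7]=[N-:1])cc1`: a chain of three nitrogens, N4 attached to the chlorophenyl ring, N7 in the middle with the formal positive charge, N1 at the open end with the formal negative charge. On the right we have the alkene `C[C:8](C)=[CH2:3]`, where C3 is the methylene end and C8 carries the two methyl groups. The product we are heading for is `C[C:8]1(C)[N:1]=[N:7][N:4](c2ccc(Cl)cc2)[CH2:3]1`, a five-membered ring built from the three nitrogens and the two alkene carbons.

Reading the two drawings against each other, we see what has to happen. N4-C3 forms, so the nitrogen bearing the aryl group ends up on the methylene carbon. N1-C8 forms, so the terminal nitrogen ends up on the carbon with the two methyl groups. C3-C8 drops to a single bond, and N4-N7 drops to a single bond as well. At the saddle point the reacting atoms make a ring of five atoms.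

That leaves us with several open questions. Does the path run through an intermediate, or is it a single event? Where on the path does the transition state lie? How high is it? And how far along is each of the two new bonds at the places where we stop to look?

Two conventions go on the board, and then we walk. For the bonds, by bond order is meant the Wiberg bond order in the IAO basis. For the energies, what follows is electronic energy at B3LYP-D3(BJ)/def2-SVP in the gas phase wherever nothing else is named, with each barrier counted from the complex of the two partners.

On the overall form of the path, the path runs in one stage.

Our opening stop is near the reactant side, where we look at the two gaps between nitrogen and carbon and at what the system has already paid in energy. 23% into the stretch of the path in which the bonds change, the electronic energy at B3LYP-D3(BJ)/def2-SVP in the gas phase stands at 18.0 kcal/mol above the complex of the two partners; N4-C3 is 2.34 Å long (bond order 0.15), N1-C8 is 2.36 Å long (0.15).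

Next we ask where the top is. In the calculation, the transition state comes at 42% of the stretch of the path in which the bonds change, and judged by how far the bond changes have come, the transition state is early. The height at that place comes out as a 20.7 kcal/mol barrier in electronic energy above the complex of the two partners at B3LYP-D3(BJ)/def2-SVP in the gas phase. A single-point energy on the same geometry gives a 25.5 kcal/mol barrier in electronic energy above the complex of the two partners at ωB97M-V/def2-TZVP//B3LYP-D3(BJ)/def2-SVP in the gas phase.

Beyond the top, we want to know where each new bond passes its midpoint. The computed bond orders say that N4-C3 is half changed at 56% of the stretch of the path in which the bonds change, and that N1-C8 is half changed at 52% of that stretch.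

What remains is the product end of the stretch. There we look again at the same two distances, now inside a ring that is closing, and at where the energy stands relative to our zero. 97% into the stretch of the path in which the bonds change, the electronic energy at B3LYP-D3(BJ)/def2-SVP in the gas phase stands at 10.5 kcal/mol below the complex of the two partners; N4-C3 is 1.61 Å long (bond order 0.90), N1-C8 is 1.57 Å long (0.91).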